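`COc1ccccc1[CH2:9][CH2:2][S@@:5](C)=[O:1]>>COc1ccccc1[CH:9]=[CH2:2].C[S:5][OH:1]`

`COC(OC)[CH2:9][CH2:2][S@:5](C)=[O:1]>>COC(OC)[CH:9]=[CH2:2].C[S:5][OH:1]`

Read from left to right, both reactions drawn here are of one class: each is a sulfoxide syn elimination.

Apart from the configuration drawn at the sulfur S5, which does not affect the barriers, the one change between the two structures is the group on C9. The 2-methoxyphenyl member has a benzene ring there, joined to C9 through one ring carbon, with a methoxy group on the neighbouring ring carbon. The dimethoxymethyl member has instead a single carbon bearing one hydrogen and two methoxy groups. The rest is connected alike in both molecules: C9 carries H9 and is joined to C2, and C2 is joined to the sulfur S5 of a sulfoxide, which also holds a methyl group and the oxygen O1. The bond changes are the same in both reactions. The H9-C9 bond breaks, the H9-O1 bond forms, the C2-S5 bond breaks, S5-O1 drops to a single bond, and C9-C2 rises to a double bond. The changed group thus stands directly on a reacting atom, and its own bonds stay as drawn. The 2-methoxyphenyl member gives the alkene `[CH2:2]=[CH:9]c1ccccc1OC`, and the dimethoxymethyl member gives the alkene `[CH2:2]=[CH:9]C(OC)OC`, each with its group still on C9. Both also give `C[S:5][OH:1]`, a sulfenic acid in which S5 keeps its methyl group and O1 carries the former H9.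

All barriers here are electronic energies in the gas phase; both members' barriers are counted from the reactant at its lowest located minimum; at 1.0 kcal/mol or less a gap counts as too close to call; no structure is optimised anew for either level: the geometries are those of B3LYP-D3(BJ)/def2-SVP.

At M06-2X/def2-TZVP the calculation gives 34.7 kcal/mol for the 2-methoxyphenyl member and 32.8 kcal/mol for the dimethoxymethyl member; the gap is 1.9 kcal/mol, and the lower barrier is the dimethoxymethyl member's.

For the 2-methoxyphenyl member the barrier at ωB97M-V/def2-TZVP is 36.6 kcal/mol, for the dimethoxymethyl member it is 34.5 kcal/mol: the dimethoxymethyl member has the lower one, by 2.1 kcal/mol.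

The 2-methoxyphenyl member's barrier moves by +1.9 kcal/mol from M06-2X/def2-TZVP to ωB97M-V/def2-TZVP, the dimethoxymethyl member's by +1.7 kcal/mol; taken as the dimethoxymethyl member's barrier less the 2-methoxyphenyl member's, the gap is -1.9 kcal/mol at M06-2X/def2-TZVP and -2.1 kcal/mol at ωB97M-V/def2-TZVP, a move of 0.2 kcal/mol.

With 72 pairs of 66 reactions of this class counted, the sizes of the moves have these medians: 1.7 kcal/mol for a barrier, 0.1 kcal/mol for a gap; for eight of ten gaps the move is 0.4 kcal/mol or less; among the 55 pairs with a called gap at M06-2X/def2-TZVP the order is the same at ωB97M-V/def2-TZVP for 55, the other way round for none and too close to call for none; this pair is among those counted.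

As for a further pair of this class, take the gap at M06-2X/def2-TZVP as the estimate of the gap at ωB97M-V/def2-TZVP, usually to within 0.4 kcal/mol; a single barrier is another matter: its median move, 1.7 kcal/mol, is at least twice the gap's, 0.1 kcal/mol; these numbers leave aside how near either level comes to the truth.

This pair's own move of the gap, 0.2 kcal/mol, lies within the 0.4 kcal/mol of eight in ten; and the order stands: the lower barrier is the dimethoxymethyl member's at M06-2X/def2-TZVP and at ωB97M-V/def2-TZVP.

How often such an estimate holds was counted on some computed cases of the class; for further cases it may hold less often.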